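In `C[CH:9]([OH:8])[NH:2][CH:7]=O` the carbon C9 carries a methyl group, a hydrogen, the hydroxyl oxygen O8 and the nitrogen N2. N2 bears one hydrogen and the formyl carbon C7, which has its own carbonyl oxygen and a hydrogen. O8, C9, N2 and C7 are the four reacting atoms, and at the transition state they make a ring of four atoms.

Which bonds must change? The products are the imine `[H]/[N:2]=[CH:9]\C` and the acid `O=[CH:7][OH:8]`. C7-O8 forms. N2-C7 breaks, and C9-O8 breaks. C9-N2 rises to a double bond. The hydroxyl group keeps its hydrogen and ends on the formyl carbon.

What would one expect from the structures alone? The forecaster reasoned that the hydroxyl oxygen should act as a nucleophile toward the neighbouring carbonyl carbon, so that the new carbon-oxygen bond would be built at the outset. It reasoned that nitrogen could leave the formyl carbon only once that bond was largely made. The forecaster expected the carbon-oxygen bond of C9 to go at the end, pushed out by the lone pair developing on nitrogen. The forecaster pictured a path in two stages through a single saddle point: migration of the formyl group should come, then fragmentation should come. It reasoned that the saddle would show the new bond largely made and the old carbon-oxygen bond still in place, so it expected a central transition state. The forecaster thought that a ring of four reacting atoms and the loss of the amide's conjugation would set the height of the barrier.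

A word on conventions is due, since the path carries energies and bond orders. For the energies, what follows is electronic energy at B3LYP-D3(BJ)/def2-SVP in the gas phase wherever nothing else is named, with each barrier counted from the minimum at the reactant end of the path. For the bonding, bond orders are Wiberg bond orders in the IAO basis and charges are IAO charges.

Where do the atoms stand at the reactant end of the stretch? The thing to look at is the distance across the ring from O8 to C7, beside the two bonds that are to break: at 2% of the stretch of the path in which the bonds change the electronic energy at B3LYP-D3(BJ)/def2-SVP in the gas phase is 16.1 kcal/mol above the minimum at the reactant end of the path, with C7-O8 at 2.29 Å (bond order 0.04), N2-C7 at 1.41 Å (1.06), C9-O8 at 1.43 Å (0.95).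

What does the top of the path look like? The same three contacts are to be read again at the saddle point, where at 51% of that stretch the energy is 59.8 kcal/mol, with C7-O8 at 1.70 Å (bond order 0.57), N2-C7 at 1.62 Å (0.70), C9-O8 at 2.01 Å (0.34). The guess that C9-O8 would still be in place at the saddle and would break last does not hold: it is already mostly broken there, more so than N2-C7.

Where on the path does this saddle lie? On its position, the blind forecast that the transition state would be central holds: judged by how far the bond changes have come, the transition state is central.

Do the bonds go one after the other? On the sequence of the two carbon-oxygen bonds, the forecast that C7-O8 would change before C9-O8 along the path is one that the numbers lean against: the bond orders at the saddle put C9-O8 ahead, though not by enough on every measure for a firm call. On the number of stages, the forecast that the path would run in two stages does not hold: along the path the bonds change in one stage.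

How high is the climb? The calculation gives a barrier of 59.8 kcal/mol in electronic energy above the minimum at the reactant end of the path at B3LYP-D3(BJ)/def2-SVP in the gas phase. On the same geometry the calculation gives a barrier of 60.1 kcal/mol in electronic energy above the minimum at the reactant end of the path at ωB97M-V/def2-TZVP//B3LYP-D3(BJ)/def2-SVP in the gas phase. On the height, the blind forecast of 36.0 kcal/mol for the barrier in electronic energy above the minimum at the reactant end of the path at B3LYP-D3(BJ)/def2-SVP in the gas phase came out 23.8 kcal/mol too low.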